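`CC[B:4](CC)[CH2:5]/[CH:8]=[CH:3]/Br>>CC[B:4](CC)[C@@H:3](Br)[CH:8]=[CH2:5]`

`CC[B:4](CC)[CH2:5]/[CH:8]=[CH:3]/OC(F)(F)F>>CC[B:4](CC)[C@@H:3](OC(F)(F)F)[CH:8]=[CH2:5]`

Read from left to right, both reactions drawn here are of one class: each is a 1,3-borotropic shift of an allylboron compound.

The single change between the two structures is the group on C3: a bromine atom in the bromo member, and in the trifluoromethoxy member a trifluoromethoxy group, bonded to C3 through its oxygen, with three fluorine atoms on its carbon. The rest of the two starting molecules is identical. In each, the boron atom B4 carries two ethyl groups and a chain of three carbons. The chain is bonded to boron at C5, a methylene carbon. C5 is joined to C8, and C8 is joined to C3 by a double bond. In both reactions, B4-C3 forms and B4-C5 breaks, so the boron changes from one end of the chain to the other. In the same step, C8-C3 drops to a single bond and C5-C8 rises to a double bond. The ethyl groups take no part in these bond changes. The changed group stands directly on C3, the carbon that gains the bond to boron. In each product, C3 carries B4, a hydrogen, the bromo or trifluoromethoxy group, and a vinyl group made of C8 and C5, with C5 now a terminal methylene. C3 is a stereocentre in both products, each drawn as one enantiomer.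

No structure is optimised anew for the other kind of energy: geometries and harmonic frequencies are those of B3LYP-D3(BJ)/def2-SVP; a gap is called only where it is larger than 1.0 kcal/mol; the two barriers have the same kind of zero: the reactant at its lowest located minimum; the level B3LYP-D3(BJ)/def2-SVP and the gas phase apply to every barrier here; to get the zero-point-corrected energy, the harmonic vibrations' zero-point energy is added to the electronic energy.

In electronic energy the calculation gives 14.7 kcal/mol for the bromo member and 14.5 kcal/mol for the trifluoromethoxy member, a gap of 0.2 kcal/mol: too close to call.

The bromo member's barrier stands at 16.2 kcal/mol and the trifluoromethoxy member's at 15.1 kcal/mol in the zero-point-corrected energy: the two lie 1.1 kcal/mol apart, and the trifluoromethoxy member has the lower barrier.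

The change from electronic energy to the zero-point-corrected energy moves the bromo member's barrier by +1.5 kcal/mol and the trifluoromethoxy member's by +0.6 kcal/mol; the trifluoromethoxy member's barrier less the bromo member's makes a gap of -0.2 kcal/mol before the change and of -1.1 kcal/mol after, a move of 0.9 kcal/mol.

Taking the counted pairs of the class together, 90 pairs of 91 reactions, the median size of a barrier's move is 0.7 kcal/mol, that of a gap's move 0.2 kcal/mol; 0.4 kcal/mol or less is the move of eight gaps in ten; where the gap is called in electronic energy, in 56 pairs, the order holds in the zero-point-corrected energy in 54, turns in none and is too close to call in 2; this pair is among those counted.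

With a further pair of the class in view, the estimate of the gap in the zero-point-corrected energy is the gap in electronic energy, to within 0.4 kcal/mol in eight cases of ten; a single barrier is another matter: its median move, 0.7 kcal/mol, is at least twice the gap's, 0.2 kcal/mol; what is counted is what the change of the kind of energy does to a pair's gap, not the error of the harmonic treatment.

The gap of this pair moves by 0.9 kcal/mol, which lies beyond the 0.4 kcal/mol that covers eight cases of ten; in electronic energy the two are too close to call; in the zero-point-corrected energy the trifluoromethoxy member has the lower barrier.

How often such an estimate holds was counted on some computed cases of the class; for further cases it may hold less often.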